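What the forecaster could see was the drawing: `CC[C:3](CCC/[CH:4]=[CH:8]/[CH:7]=[CH2:2])=[CH2:5]>>CC[C@:3]12CCC[C@@H:4]1[CH:8]=[CH:7][CH2:2][CH2:5]2`. What it could not see was any energy, distance or bond order from the calculation.

The step drawn here, read from left to right, is an intramolecular Diels-Alder reaction.

Start with what the drawing itself settles. The chain C2, C7, C8, C4 holds two double bonds, C2-C7 and C8-C4, joined through C7-C8. C3 carries a double bond to the methylene end C5, an ethyl group, and a chain of three carbons that ends at C4. Two bonds form, C2-C5 and C4-C3. C2-C7, C8-C4 and C5-C3 each drop to a single bond, and C7-C8 rises to a double bond. The product, as drawn, is two fused rings, one of five atoms and one of six, and C3 ends up bonded to four carbons.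

What has to be known next is how hard this step is. The forecaster reasoned that neither the diene nor the alkene carried an activating group. It thought the tether would help by holding the reacting ends near each other. It expected the quaternary centre forming at C3 to add somewhat to the barrier.

The next unknown is how far each new bond reaches at the transition state. The forecaster reasoned that bond making at quaternary C3 would trail. It expected C4-C3 to be the longer of the two distances and C2-C5 to be the shorter one.

That leaves the look of the transition state as a whole. The forecaster concluded that a pericyclic transition state would resemble neither end of the path, so it should be central.

Now to the calculation, and to a prior question: does one saddle point connect the two ends? In the calculation, the path has a single stage, and the saddle point has a single imaginary frequency of 484i cm-1. It has the trans shape: the two rings meet at a reacting carbon-carbon bond, and the two atoms on its carbons that lie in neither ring stand on opposite sides of that bond.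

How high is that saddle point? For the answer, what follows is electronic energy at ωB97M-V/def2-TZVP on geometries from B3LYP-D3(BJ)/def2-SVP in the gas phase, with each barrier counted from the minimum at the reactant end of the path, wherever nothing else is named. The step costs a 25.7 kcal/mol barrier above the minimum at the reactant end of the path, in electronic energy at ωB97M-V/def2-TZVP//B3LYP-D3(BJ)/def2-SVP in the gas phase. The blind forecast of 28.0 kcal/mol for the barrier in electronic energy above the minimum at the reactant end of the path at ωB97M-V/def2-TZVP//B3LYP-D3(BJ)/def2-SVP in the gas phase proved 2.3 kcal/mol too high. The other end of the path still needs a number, and there the calculation arrives at a reaction energy of -35.0 kcal/mol between the minima at the two ends of the path, in electronic energy at ωB97M-V/def2-TZVP//B3LYP-D3(BJ)/def2-SVP in the gas phase.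

Which distances separate the reacting carbons at the top of the climb? The optimised structure has C2-C5 at 2.23 Å at the transition state. The forecast of 2.15 Å for C2-C5 proved 0.08 Å too short, which counts as a hit. The other new bond stands at C4-C3 at 2.25 Å. On this second distance, the forecast of 2.35 Å for C4-C3 proved 0.10 Å too long, which counts as a hit. Set side by side, C2-C5 at the transition state, 2.23 Å, and C4-C3, 2.25 Å, are about the same. For scale, the finished bonds appear as C2-C5 at 1.54 Å at the product end of the path and C4-C3 at 1.55 Å.

Distances leave one question open: how much bond is actually there? To answer it, a measure of bonding has to be named, and here the bond orders are of Wiberg's kind, in the IAO basis and the charges are IAO charges, at B3LYP-D3(BJ)/def2-SVP. Across the two new contacts, the bond order of C2-C5 at the transition state, 0.40, is larger than that of C4-C3, 0.33. The saddle point also shows a bond order of 1.37 for C7-C8 at the transition state. The same structure has a bond order of 1.50 for C2-C7, a bond order of 1.49 for C8-C4 and a bond order of 1.48 for C5-C3.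

How far has each new bond come on its way to the product? C2-C5 has covered 39% of the way to its product bond order. C4-C3 has covered 34% of the way to its product bond order. The two forming bonds have made 37% of their change in bond order on average, and the pair shows a synchronicity of 0.92 at the transition state. Which leaves the standing of the saddle point along the path. The blind forecast that the transition state would be central does not hold: this is an early transition state.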